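`C1CCC([c:2]2[n:9][n:8][cH:3][n:5][n:10]2)C1.C[C:1]#[CH:11]>>C[C:1]1=[CH:11][C@@H:3]2[N:8]=[N:9][C@@:2]1(C1CCCC1)[N:10]=[N:5]2`

`C1COC([c:2]2[n:9][n:8][cH:3][n:5][n:10]2)O1.C[C:1]#[CH:11]>>C[C:1]1=[CH:11][C@@H:3]2[N:8]=[N:9][C@@:2]1(C1OCCO1)[N:10]=[N:5]2`

The two reactions drawn here belong to one class: read from left to right, each is a Diels-Alder reaction of an azine with an alkyne.

The single change between the two structures is the group on C2, an atom that gains a bond in the reaction. The cyclopentyl member carries a saturated ring of five carbon atoms there. The 1,3-dioxolan-2-yl member carries a five-membered ring of three carbon and two oxygen atoms, bound through the carbon that stands between the two oxygens. Everything else is the same in both reactions. The azine is a six-membered ring of four nitrogen and two carbon atoms, running C2, N9, N8, C3, N5, N10, and C3 bears hydrogen. The alkyne partner is propyne: C1 bears the methyl group and C11 bears hydrogen. Two bonds form, C3-C11 and C2-C1, and none breaks. C1-C11 drops to a double bond. In the azine, C3-N5, C3-N8, C2-N9 and C2-N10 drop to single bonds, while N5-N10 and N8-N9 rise to double bonds. Each product is a bicyclic compound with C2 and C3 as its bridgeheads, linked by three two-atom bridges: C1-C11, N8-N9 and N5-N10.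

The energies at both levels rest on the geometries optimised at B3LYP-D3(BJ)/def2-SVP; the kind of energy and the medium stay the same throughout: electronic energy, in the gas phase; the zero of both barriers is the separated molecules; which barrier is the lower is said only for gaps over 1.0 kcal/mol.

The cyclopentyl member's barrier stands at 15.0 kcal/mol and the 1,3-dioxolan-2-yl member's at 12.4 kcal/mol at B3LYP-D3(BJ)/def2-SVP: the two lie 2.6 kcal/mol apart, and the 1,3-dioxolan-2-yl member has the lower barrier.

At ωB97M-V/def2-TZVP one finds a barrier of 19.7 kcal/mol for the cyclopentyl member and of 17.7 kcal/mol for the 1,3-dioxolan-2-yl member, a gap of 2.0 kcal/mol with the 1,3-dioxolan-2-yl member as the lower.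

With the change of level the cyclopentyl member's barrier moves by +4.7 kcal/mol and the 1,3-dioxolan-2-yl member's by +5.3 kcal/mol; the gap between the two, counted as the 1,3-dioxolan-2-yl member's barrier less the cyclopentyl member's, changes from -2.6 kcal/mol to -2.0 kcal/mol, by 0.6 kcal/mol.

With 150 pairs of 119 reactions of this class counted, the sizes of the moves have these medians: 4.1 kcal/mol for a barrier, 0.5 kcal/mol for a gap; for eight of ten gaps the move is 1.2 kcal/mol or less; the order that is called at B3LYP-D3(BJ)/def2-SVP, in 74 pairs, stands at ωB97M-V/def2-TZVP in 60, is turned round in none and is too close to call in 14; this pair is one of those counted.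

For a further pair of this class, the gap at ωB97M-V/def2-TZVP is estimated as the gap at B3LYP-D3(BJ)/def2-SVP, plus or minus 1.2 kcal/mol in eight cases of ten; against a gap's 0.5 kcal/mol, a barrier's own median move is 4.1 kcal/mol: twice as much or more; the 1.2 kcal/mol comes from the spread of the gaps' moves and says nothing of the error of either level.

The gap of this pair moves by 0.6 kcal/mol, which lies within the 1.2 kcal/mol that covers eight cases of ten; the pair's order holds: the 1,3-dioxolan-2-yl member has the lower barrier at B3LYP-D3(BJ)/def2-SVP and at ωB97M-V/def2-TZVP.

How often such an estimate holds was counted on some computed cases of the class; for further cases it may hold less often.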